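The bonds to be made and changed carry the atom labels of the reaction as drawn: `C[N-:8][N+:1]#[C:3]C(F)(F)F.C=[C:9]=[CH2:5]>>C=[C:9]1[N:8](C)[N:1]=[C:3](C(F)(F)F)[CH2:5]1`. As drawn, from left to right, this step is a 1,3-dipolar cycloaddition of a nitrile imine to an alkene. Two bonds form: C3-C5 and N8-C9. The nitrile imine, `C[N-:8][N+:1]#[C:3]C(F)(F)F`, offers a reacting chain that runs from C3 through N1 to N8. N8 carries a methyl group and a formal negative charge. N1 carries a formal positive charge, with a single bond to N8 and a triple bond to C3. C3 carries the trifluoromethyl group and has no hydrogen. The partner, `C=[C:9]=[CH2:5]`, is allene, a chain of three carbon atoms joined by two double bonds. C9 is the central carbon, double-bonded both to C5 and to an unlabelled methylene carbon. C5 is a methylene end with two hydrogens. The new bonds join the two reacting units in one sense: the carbon end of the chain, C3, meets the methylene end C5, and the nitrogen end, N8, meets the central carbon C9. In the nitrile imine, C3-N1 drops to a double bond. One of the two double bonds of allene reacts: C5-C9 drops to a single bond, and the double bond from C9 to the unlabelled methylene carbon stays in place. The product, `C=[C:9]1[CH2:5][C:3](C(F)(F)F)=[N:1][N:8]1C`, is neutral as drawn and holds a new five-membered ring of C3, C5, C9, N8 and N1, in which C9 now bears an exocyclic methylene group, C3 bears the trifluoromethyl group and a double bond to N1, and N8 bears the methyl group. Gas phase, electronic energies, barriers from the separated molecules; the geometries come from B3LYP-D3(BJ)/def2-SVP. This step's barrier is 11.4 kcal/mol at M06-2X/def2-TZVP and 9.9 kcal/mol at ωB97M-V/def2-TZVP: it moves by -1.5 kcal/mol. Among the 173 steps of its class computed alike the median move is -1.2 kcal/mol; between -1.7 kcal/mol and -0.7 kcal/mol lie eight of ten: this step lies inside that span. The barrier at M06-2X/def2-TZVP with the class's median added came within 0.5 kcal/mol of the barrier at ωB97M-V/def2-TZVP in eight of ten or more of these steps: allow for as much on a next step of the class. For this step too the sum came within the allowance: 10.2 kcal/mol, 0.3 kcal/mol from its barrier at ωB97M-V/def2-TZVP.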